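`C[C:8]1(C)[C:9](=O)[CH:2]=[C:7]1C1CC1`

What changes in this ring when it opens, bond by bond?

Two methyl groups sit on C8, the carbonyl oxygen on C9, one hydrogen on C2 and the cyclopropyl group on C7 of the reactant `C[C:8]1(C)[C:9](=O)[CH:2]=[C:7]1C1CC1`. The product side of the step is `C[C:8](C)=[C:7](C1CC1)[CH:2]=[C:9]=O`. The step drawn here, read from left to right, is an electrocyclic ring opening of a cyclobutenone to a vinylketene.

The reactant is a ketone whose ring holds four carbon atoms. C9 is its carbonyl carbon, and the ring's double bond joins C2 and C7. C8 carries no hydrogen. The product has no such ring: its carbons C8, C7, C2 and C9 form an open chain, with the oxygen at the C9 end. One bond breaks, C9-C8, the bond between the carbonyl carbon and the carbon with the two methyl groups. No bond forms between atoms that were apart. The other changes are changes of order between atoms that were already neighbours. C9-C2 rises to a double bond. C7-C8 rises to a double bond. C2-C7 drops to a single bond. In the product, C9 has two neighbours, C2 and the oxygen, with a double bond to each. C7 has a double bond to C8 and single bonds to C2 and the cyclopropyl group.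

Both levels are run on one set of geometries, from B3LYP-D3(BJ)/def2-SVP; a reaction energy is the difference between the reactant and the product, each at its lowest located minimum; the energies are electronic, in the gas phase. This step's reaction energy is 3.2 kcal/mol at B3LYP-D3(BJ)/def2-SVP and 1.0 kcal/mol at B3LYP-D3(BJ)/def2-TZVP: a shift of -2.2 kcal/mol. Within the class, over 919 counted steps, the median shift is -1.8 kcal/mol and eight of ten fall between -2.9 kcal/mol and -0.7 kcal/mol; this step is among those counted and lies inside that span. For a further step of this class, the reaction energy at B3LYP-D3(BJ)/def2-TZVP is estimated as the one at B3LYP-D3(BJ)/def2-SVP less 1.8 kcal/mol, give or take 1.1 kcal/mol, as far as that span reaches from the median; that margin is on the change of level alone. Applied to this step, the rule turns 3.2 kcal/mol into 1.4 kcal/mol (less 1.8 kcal/mol); the calculation at B3LYP-D3(BJ)/def2-TZVP has 1.0 kcal/mol, a gap of 0.4 kcal/mol, inside the margin.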